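In `C[Si](C)(C)/[CH:7]=[CH:9]/[CH:2]=[CH2:4]` a trimethylsilyl group sits on C7, at one end of a chain of four carbons, and the other end, C4, is a methylene end with no group on it. In `N#C/[CH:8]=[CH:3]/Cl` a cyano group sits on C8 and a chlorine atom sits on C3. Each carbon of that double bond carries one group. The step as drawn is `C[Si](C)(C)/[CH:7]=[CH:9]/[CH:2]=[CH2:4].N#C/[CH:8]=[CH:3]/Cl>>C[Si](C)(C)[C@H:7]1[CH:9]=[CH:2][CH2:4][C@H:3](Cl)[C@H:8]1C#N`.

The step drawn here, read from left to right, is a Diels-Alder reaction.

Which bonds change? C4-C3 forms and C7-C8 forms, and these two new bonds close a ring of six carbons in the product. C3-C8 drops to a single bond, as do C9-C7 and C4-C2, and C2-C9 rises to a double bond. The trimethylsilyl group, the cyano group and the chlorine atom all stay on their carbons, and C7, C8 and C3 are neighbours in the ring.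

What joins the two sides? At the saddle point the reacting atoms form a ring of six atoms, and the transition state is endo, with the cyano group as the reference group. That saddle point and the minima on both sides were optimised at B3LYP-D3(BJ)/def2-SVP. Every other level named here is a single point on those geometries.

How high is the barrier, and how much does its number depend on the level? Unless something else is named, barriers are counted from the separated molecules and given in electronic energy, in the gas phase, at B3LYP-D3(BJ)/def2-SVP. The calculation finds a barrier that comes to 11.2 kcal/mol in electronic energy above the separated molecules at B3LYP-D3(BJ)/def2-SVP in the gas phase.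

What do the single points give for the same saddle point? The first yields a barrier that comes to 24.3 kcal/mol in electronic energy above the separated molecules at B3LYP/6-31G(d)//B3LYP-D3(BJ)/def2-SVP in the gas phase. The second yields a barrier that comes to 24.6 kcal/mol in electronic energy above the separated molecules at B3LYP/def2-SVP//B3LYP-D3(BJ)/def2-SVP in the gas phase. The third comes out as a barrier that comes to 15.3 kcal/mol in electronic energy above the separated molecules at B3LYP-D3(BJ)/def2-TZVP//B3LYP-D3(BJ)/def2-SVP in the gas phase. Then stands a barrier that comes to 9.8 kcal/mol in electronic energy above the separated molecules at PBE0-D3(BJ)/def2-SVP//B3LYP-D3(BJ)/def2-SVP in the gas phase. The list closes with a barrier that comes to 17.5 kcal/mol in electronic energy above the separated molecules at ωB97X-D/6-311+G(d,p)//B3LYP-D3(BJ)/def2-SVP in the gas phase.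

What separates the two sides themselves, the reactants and the product? The optimised minima have a -46.9 kcal/mol reaction energy in electronic energy between the separate, relaxed molecules of the two sides at B3LYP-D3(BJ)/def2-SVP in the gas phase. The single points, in the same order, start with a -32.8 kcal/mol reaction energy in electronic energy between the separate, relaxed molecules of the two sides at B3LYP/6-31G(d)//B3LYP-D3(BJ)/def2-SVP in the gas phase. Next stands a -33.6 kcal/mol reaction energy in electronic energy between the separate, relaxed molecules of the two sides at B3LYP/def2-SVP//B3LYP-D3(BJ)/def2-SVP in the gas phase. Then comes a -38.8 kcal/mol reaction energy in electronic energy between the separate, relaxed molecules of the two sides at B3LYP-D3(BJ)/def2-TZVP//B3LYP-D3(BJ)/def2-SVP in the gas phase. After it stands a -56.8 kcal/mol reaction energy in electronic energy between the separate, relaxed molecules of the two sides at PBE0-D3(BJ)/def2-SVP//B3LYP-D3(BJ)/def2-SVP in the gas phase. The list closes with a -49.4 kcal/mol reaction energy in electronic energy between the separate, relaxed molecules of the two sides at ωB97X-D/6-311+G(d,p)//B3LYP-D3(BJ)/def2-SVP in the gas phase.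

By how much does each barrier differ from the one at the level of the geometry? For the first single point, going from B3LYP-D3(BJ)/def2-SVP to B3LYP/6-31G(d)//B3LYP-D3(BJ)/def2-SVP, in electronic energy in the gas phase, raises the barrier, counted from the separated molecules, by 13.1 kcal/mol. What does the dispersion term do to this barrier? At B3LYP-D3(BJ)/def2-SVP, in electronic energy, the D3(BJ) dispersion term lowers the barrier, counted from the separated molecules, by 13.4 kcal/mol. That leaves three single points. For the next of them, going from B3LYP-D3(BJ)/def2-SVP to B3LYP-D3(BJ)/def2-TZVP//B3LYP-D3(BJ)/def2-SVP, in electronic energy in the gas phase, raises the barrier, counted from the separated molecules, by 4.1 kcal/mol. Then, going from B3LYP-D3(BJ)/def2-SVP to PBE0-D3(BJ)/def2-SVP//B3LYP-D3(BJ)/def2-SVP, in electronic energy in the gas phase, lowers the barrier, counted from the separated molecules, by 1.4 kcal/mol. And for the last, going from B3LYP-D3(BJ)/def2-SVP to ωB97X-D/6-311+G(d,p)//B3LYP-D3(BJ)/def2-SVP, in electronic energy in the gas phase, raises the barrier, counted from the separated molecules, by 6.3 kcal/mol.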